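Which bonds have to be made and broken between the labelled atoms of `CC(=O)[N-:5][N+:1](C)=[CH2:6].CCO[C:2]#[CH:3]>>CCO[C:2]1=[CH:3][CH2:6][N:1](C)[N:5]1C(C)=O`? As drawn, from left to right, this step is a 1,3-dipolar cycloaddition of an azomethine imine to an alkyne. You make two bonds, C6-C3 and N5-C2. What does each molecule bring to them? The azomethine imine `[CH2:6]=[N+:1](C)[N-:5]C(C)=O` is an open chain of three reacting atoms, C6, N1 and N5. C6 is a methylene end, joined by a double bond to N1. N1 carries a methyl group and the formal positive charge, and N5 carries an acetyl group and the formal negative charge. The alkyne `[CH:3]#[C:2]OCC` is terminal: C2 bears an ethoxy group and C3 bears one hydrogen. And what gets broken? No two atoms part company here: C6-N1 drops to a single bond, and C3-C2 drops from a triple to a double bond. What do you get? You get `CCOC1=CCN(C)N1C(C)=O`, a neutral five-membered ring with two adjacent nitrogens and one carbon-carbon double bond. Electronic energies in the gas phase, barriers from the separated molecules; both levels on geometries from B3LYP-D3(BJ)/def2-SVP. At B3LYP/def2-SVP this step's barrier is 12.9 kcal/mol, at B3LYP-D3(BJ)/def2-SVP 5.0 kcal/mol: a move by -7.9 kcal/mol. Of its class 54 steps are computed alike: for them that move has a median of -7.6 kcal/mol, and eight of ten lie between -9.3 kcal/mol and -6.8 kcal/mol: this step lies inside that span. For a next step computed alike expect the barrier at B3LYP-D3(BJ)/def2-SVP within 1.7 kcal/mol of its barrier at B3LYP/def2-SVP plus the class's median: it held in eight of ten or more of these steps. With nothing added this step's barriers at B3LYP/def2-SVP and at B3LYP-D3(BJ)/def2-SVP lie 7.9 kcal/mol apart; once the median is added the distance is 0.3 kcal/mol (the sum: 5.3 kcal/mol): within the allowance. This step is itself among the 54 steps counted.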